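Start with what hangs on the reacting atoms, reading the labelled partners `C[CH:8]=[C:9]=O` and `COC(OC)[CH:3]=[O:5]`, which end up as `COC(OC)[C@@H:3]1[C@H:8](C)[C:9](=O)[O:5]1`. On the ketene side, C8 carries a methyl group and one hydrogen and is joined by a double bond to C9. C9 carries no hydrogen and no carbon group of its own, and its second double bond goes to the ketene oxygen. The other partner is an aldehyde. Its carbon C3 carries one hydrogen and is double-bonded to O5. The neighbour of C3 is an acetal carbon with two methoxy groups and one hydrogen, so a dimethyl acetal stands one atom away from the reacting carbon. O5 has no substituent beyond C3.

As drawn, from left to right, this step is a [2+2] cycloaddition of a ketene with a carbonyl compound to a beta-lactone.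

Now follow the atoms across. Two bonds form, C8-C3 and C9-O5, and no bond breaks as drawn. Each new bond joins an atom of the ketene to an atom of the aldehyde: the methyl-bearing C8 goes to the acetal-bearing C3, and the central ketene carbon C9 goes to the aldehyde oxygen O5. C8-C9 drops to a single bond. C3-O5 drops to a single bond. Those four bonds are the whole change. The methyl group, the acetal carbon with its methoxy groups and the ketene oxygen all come through with their attachments as drawn.

The product holds a four-membered ring of three carbons and one oxygen. Walking round it from C3, one passes C8, C9 and O5 and arrives back at C3. C9 keeps the ketene oxygen as a carbonyl group, and it now stands in the ring as the carbon of an ester group whose single-bonded oxygen is O5. C8 sits between C3 and C9 and still bears its methyl group and hydrogen. C3 sits between C8 and O5 and still bears its hydrogen and the acetal carbon. The methyl group therefore stands on the ring carbon next to the carbonyl, and the acetal stands on the ring carbon next to O5. C3 and C8 are both stereocentres in the product, each with its configuration given in the drawing.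

Energies are electronic, at B3LYP-D3(BJ)/def2-SVP in the gas phase, counted from the complex of the two partners; how far a bond has come means the share made of its change in Wiberg bond order between the path's two ends. The step has a barrier of 26.5 kcal/mol and a reaction energy of -29.1 kcal/mol. The saddle point has C8-C3 at 2.20 Å (bond order 0.33) and C9-O5 at 1.93 Å (bond order 0.34). There the two forming bonds have come 33% of their way on the mean; in its class, 342 steps computed alike, the median is 34% and eight of ten lie between 29% and 41%: this step lies inside that span. Of these steps the half with a reaction energy of -30.7 kcal/mol or under has its saddle points at a median of 32%, the other half at 36%: 4 points apart, the more downhill half the less far along, but step by step the tie is weak (a correlation of +0.33 between reaction energy and progress; under +0.50): in this class the two halves do not part clearly; this step is of the less downhill half. Beside two other classes computed alike, from the most downhill on, each with its median reaction energy and the median of how far the bonds have come at its saddle points: a 1,3-dipolar cycloaddition of an azomethine imine to an alkyne, 57 steps: -58.7 kcal/mol, 24%; this step's class, 342 steps: -30.7 kcal/mol, 34%; a loss of carbon monoxide from a furan-2,3-dione to an alpha-oxoketene, 158 steps: +18.8 kcal/mol, 69%. Within 7 points of the median of this step's class: there lie eight of ten or more of its steps, and so much a next step of the class has to allow for.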